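`CC(C)[C@@H:4]1[C:2](=O)[CH:7]=[C:8]1C(F)(F)F>>CC(C)/[CH:4]=[C:8](\C(F)(F)F)[CH:7]=[C:2]=O`

`C[Si](C)(C)[C@@H:4]1[C:2](=O)[CH:7]=[C:8]1C(F)(F)F>>C[Si](C)(C)/[CH:4]=[C:8](\C(F)(F)F)[CH:7]=[C:2]=O`

Taken from left to right as drawn, the one reaction is an electrocyclic ring opening of a cyclobutenone to a vinylketene and so is the other.

Both the isopropyl member and the trimethylsilyl member have on the left-hand side a cyclobutenone bearing a trifluoromethyl group: a four-membered carbon ring with a ketone carbonyl and a ring double bond. Within that ring, C2 carries the carbonyl oxygen, C7 and C8 share the ring double bond, C8 carries the trifluoromethyl group, and C4 links C8 to C2. The right-hand side of both reactions is an open-chain vinylketene, with the atoms running C4, C8, C7, C2 and then the oxygen. C2-C4 breaks, and the ring is gone. C2-C7 rises to a double bond, which gives the ketene unit. C8-C4 rises to a double bond, which gives the alkene at the far end of the chain. C7-C8 drops to a single bond and links these two units. The one group that is changed sits on C4: an isopropyl group, joined through its central carbon, in the isopropyl member, and a trimethylsilyl group, joined through silicon, in the trimethylsilyl member. On the left-hand side, C4 is a ring atom at which C2-C4 and C8-C4 meet, with the group directly on it. On the right-hand side, the group stands on the same atom, now the chain end of the C8-C4 double bond.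

Two reaction energies within 1.0 kcal/mol of each other are too close to call; otherwise the more negative one is named as the lower; neither the level nor the medium changes: each number is a reaction energy at B3LYP-D3(BJ)/def2-SVP in the gas phase; the four numbers rest on the structures optimised at B3LYP-D3(BJ)/def2-SVP, on which the harmonic frequencies are computed at the same level; right-hand side less left-hand side, taken between the reactant and the product, each at its lowest located minimum: that is either member's reaction energy; free energy is meant at 298.15 K, with each molecule as an ideal gas at 1 atm.

The isopropyl member's reaction energy in electronic energy amounts to -4.1 kcal/mol, the trimethylsilyl member's to -3.6 kcal/mol, 0.5 kcal/mol from each other: no lower member is named.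

The isopropyl member has a reaction energy of -6.0 kcal/mol in free energy, the trimethylsilyl member one of -4.7 kcal/mol: the isopropyl member is lower in reaction energy by 1.3 kcal/mol.

On paper, the trimethylsilyl member's reaction forwards and the isopropyl member's backwards add up to an exchange, whose energy is the trimethylsilyl member's reaction energy less the isopropyl member's.

On going from electronic energy to free energy the reaction energy of the isopropyl member shifts by -1.9 kcal/mol, the one of the trimethylsilyl member by -1.1 kcal/mol; the difference reads +0.5 kcal/mol in electronic energy and +1.3 kcal/mol in free energy and so changes by 0.8 kcal/mol.

From 256 reactions of this class 275 pairs were formed and counted: a pair's difference changes by a median of 0.5 kcal/mol, against 2.0 kcal/mol for a reaction energy alone, both as sizes; in eight pairs out of ten the change is 1.0 kcal/mol or less; of 198 pairs with a lower member in electronic energy, that member is still the lower in free energy in 188, the other one in none, and the call is too close in 10; this pair was itself counted.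

On a further pair from this class, carry the difference in electronic energy over unchanged; eight times out of ten the difference in free energy lies within 1.0 kcal/mol of that; of the 198 ranked pairs the ranking survives in 188; single reaction energies are shifted at least twice as much, 2.0 kcal/mol against 0.5 kcal/mol in the median; the counts compare one setting with the other and give no verdict on the harmonic treatment.

The rule, applied to this pair, misses by 0.8 kcal/mol, within the 1.0 kcal/mol allowed; the call is too close in electronic energy; in free energy the lower reaction energy belongs to the isopropyl member.

How often such an estimate holds was counted on some computed cases of the class; for further cases it may hold less often.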